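`F[C:6]F.O=C(C(F)(F)F)[C:9]1=[CH:7]CCC1`

Let us start with the bonds. Two have to be made, C6-C9 and C6-C7, and C9-C7 drops to a single bond. You will find no bond in the drawing that breaks outright. Write the step out and read along with me: `F[C:6]F.O=C(C(F)(F)F)[C:9]1=[CH:7]CCC1>>O=C(C(F)(F)F)[C@@:9]12CCC[C@@H:7]1[C:6]2(F)F`. The step drawn here, read from left to right, is an addition of a singlet carbene to an alkene (cyclopropanation).

Take the left side. C6 carries its two fluorines and has no other neighbour. The second partner is built on a five-membered ring. Inside that ring sits the double bond C9-C7. C9 bears the carbonyl group, whose carbon bears the trifluoromethyl group, and C7 bears a hydrogen. So C6 has to bond to two carbons that carry different things.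

Now the right side. The product still holds a five-membered ring, and a three-membered ring is fused to it. C6, C7 and C9 are the atoms of that new ring. The fluorines stay on C6, and the carbonyl group stays on C9, with the trifluoromethyl group in its place. You can count the neighbours of C6 yourself: two fluorines, C7 and C9.

Now to the calculation. For all that comes, the level is B3LYP-D3(BJ)/def2-SVP in the gas phase, the energies are given in electronic energy and a barrier is counted from the complex of the two partners, unless something else is named. Throughout, the bond orders are of Wiberg's kind, in the IAO basis.

Follow C6 along the path. Where does the transition state lie? The transition state comes at 31% of the stretch of the path in which the bonds change. For C6 and its two new bonds, the point at 31% of the stretch of the path in which the bonds change has an electronic energy at B3LYP-D3(BJ)/def2-SVP in the gas phase of 3.3 kcal/mol above the complex of the two partners, with 2.61 Å for C6-C9 (bond order 0.23), 2.08 Å for C6-C7 (0.36). In the calculation the transition state is s-cis: the non-reacting carbonyl group on C9 has its oxygen on the same side of its bond to C9 as the double bond C9-C7.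

How high is the barrier? The climb comes out as a 3.3 kcal/mol barrier above the complex of the two partners, in electronic energy at B3LYP-D3(BJ)/def2-SVP in the gas phase. Beside it stands an 8.6 kcal/mol barrier above the complex of the two partners, in electronic energy at ωB97M-V/def2-TZVP//B3LYP-D3(BJ)/def2-SVP in the gas phase. And how far have the bond changes come at the transition state? Judged by how far the bond changes have come at the transition state, 30% on average (under 40% early, over 60% late), the transition state is early; the per cent of the stretch says where it lies on the way, which is another measure.

Do the two new bonds change together or one after the other? Along the path C6-C7 changes before C6-C9. In figures, C6-C7 has made half of its change by 38% of the stretch of the path in which the bonds change, and C6-C9 has made half of its change by 62% of that stretch. The path has a single stage.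

Then look at C6-C7 and C6-C9 again: the point at 76% of the stretch of the path in which the bonds change has an electronic energy at B3LYP-D3(BJ)/def2-SVP in the gas phase of 20.1 kcal/mol below the complex of the two partners, with 2.06 Å for C6-C9 (bond order 0.51), 1.48 Å for C6-C7 (1.01). From the point at 76% of that stretch the energy has 27.9 kcal/mol yet to fall to the minimum at the product end of the path. The calculation finds a reaction energy of -48.0 kcal/mol between the minima at the two ends of the path, in electronic energy at B3LYP-D3(BJ)/def2-SVP in the gas phase.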